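`o1[cH:5][cH:1][cH:9][cH:8]1.CS(=O)(=O)/[CH:4]=[CH:7]/C`

Notes to self on what the barrier of this cycloaddition means. Start with the bonds. C5-C7 forms and C8-C4 forms; these are the two new bonds between `o1[cH:5][cH:1][cH:9][cH:8]1` and `CS(=O)(=O)/[CH:4]=[CH:7]/C`. Inside the five-membered ring of the starting heterocycle, C5-C1 drops to a single bond and C9-C8 drops to a single bond, while C1-C9 rises to a double bond. In the alkene partner, C7-C4 drops to a single bond. C4 carries the methylsulfonyl group and C7 carries a methyl group. The product is `C[C@@H:7]1[C@@H:4](S(C)(=O)=O)[C@@H:8]2[CH:9]=[CH:1][C@H:5]1O2`, an oxygen-bridged bicycle with the ring oxygen still joined to C5 and C8.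

At the transition state the reacting atoms C5, C1, C9, C8, C4 and C7 form a ring of six atoms, and the saddle point treated in these notes is the exo one.

Open questions before any number goes down. How high is this saddle point above the two separate molecules? How does that height change when the same geometries are re-evaluated with other functionals and basis sets? What does a continuum solvent do to it?

Convention for everything below: energies are given in electronic energy at ωB97M-V/def2-TZVP//B3LYP-D3(BJ)/def2-SVP in the gas phase, unless something else is named, and a barrier is counted from the separated molecules.

For the exo saddle point the calculation gives a barrier of 19.7 kcal/mol in electronic energy above the separated molecules at ωB97M-V/def2-TZVP//B3LYP-D3(BJ)/def2-SVP in the gas phase. That is one number for one stationary point, and the same stationary point has others.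

Now the level of theory, side by side: keeping the structures of the saddle point and of the minima on both sides as B3LYP-D3(BJ)/def2-SVP gave them, the barrier in electronic energy above the separated molecules in the gas phase is 14.9 kcal/mol at B3LYP-D3(BJ)/def2-SVP, 15.4 kcal/mol at M06-2X/6-31G(d), 15.9 kcal/mol at PBE0-D3(BJ)/def2-TZVP, 20.2 kcal/mol at ωB97X-D/6-311+G(d,p) and 19.7 kcal/mol at ωB97M-V/def2-TZVP.

Next, each shift against the level that produced the geometry. Set against B3LYP-D3(BJ)/def2-SVP, M06-2X/6-31G(d)//B3LYP-D3(BJ)/def2-SVP moves the barrier, counted from the separated molecules, by 0.5 kcal/mol, which counts as about the same, both in electronic energy in the gas phase. Set against B3LYP-D3(BJ)/def2-SVP, PBE0-D3(BJ)/def2-TZVP//B3LYP-D3(BJ)/def2-SVP raises the barrier, counted from the separated molecules, by 1.1 kcal/mol, both in electronic energy in the gas phase. Set against B3LYP-D3(BJ)/def2-SVP, ωB97X-D/6-311+G(d,p)//B3LYP-D3(BJ)/def2-SVP raises the barrier, counted from the separated molecules, by 5.3 kcal/mol, both in electronic energy in the gas phase.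

Reminder for later reading: whenever I quote a height for this step, the functional and basis set go with it in the same line.

Solvent comes at the end, with two solvents and two continuum models each. For toluene, going from the gas phase to a conductor-like polarizable continuum model of toluene at B3LYP-D3(BJ)/def2-SVP, in electronic energy, moves the barrier, counted from the separated molecules, by 0.4 kcal/mol, which counts as about the same. With the other model, going from the gas phase to the SMD (solvation model based on density) continuum model of toluene at B3LYP-D3(BJ)/def2-SVP, in electronic energy, moves the barrier, counted from the separated molecules, by 0.6 kcal/mol, which counts as about the same. For acetonitrile, going from the gas phase to a conductor-like polarizable continuum model of acetonitrile at B3LYP-D3(BJ)/def2-SVP, in electronic energy, moves the barrier, counted from the separated molecules, by 0.7 kcal/mol, which counts as about the same. And finally, going from the gas phase to the SMD (solvation model based on density) continuum model of acetonitrile at B3LYP-D3(BJ)/def2-SVP, in electronic energy, moves the barrier, counted from the separated molecules, by 0.6 kcal/mol, which counts as about the same.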